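Take nothing on trust, and begin at the reactant end of the path, where each bond is still as drawn: `O=C[C:7]#[N+:2][S-:4].O=C(c1ccco1)[CH:9]=[CH2:3]>>O=C[C:7]1=[N:2][S:4][CH2:3][C@H:9]1C(=O)c1ccco1`. As drawn, from left to right, this step is a 1,3-dipolar cycloaddition of a nitrile sulfide to an alkene.

Read the left partner atom by atom. A formyl group stands on C7, C7 is joined to N2 by a triple bond, N2 bears the positive charge, and S4, at the end of the chain, bears the negative one. Read the right partner the same way. C9 carries a carbonyl group and is joined by a double bond to C3, a methylene end. The carbonyl carbon is also bonded to a furan ring.

Now compare the two sides of the arrow. C7-C9 forms. S4-C3 forms. C9-C3 drops to a single bond. C7-N2 is drawn triple on the left and double on the right. The drawn product holds a five-membered ring with one nitrogen and one sulfur in it. On the right of the arrow, C9 is drawn as a stereocentre.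

A drawing stops there; energies and distances have to come from the calculation. Those need terms: energies are given in electronic energy at B3LYP-D3(BJ)/def2-SVP in the gas phase, unless something else is named, and a barrier is counted from the complex of the two partners. Bond changes need terms too: by bond order is meant the Wiberg bond order in the IAO basis, by charge the IAO charge.

How far apart do C7 and C9 stand on the climb, and S4 and C3, and at what energy? At 24% of the stretch of the path in which the bonds change the electronic energy at B3LYP-D3(BJ)/def2-SVP in the gas phase is 7.1 kcal/mol above the complex of the two partners, with C7-C9 at 2.51 Å (bond order 0.11), S4-C3 at 2.83 Å (0.15). N2 stands between C7 and S4 in the chain of the left partner.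

Where does the transition state lie? The transition state comes at 37% of the stretch of the path in which the bonds change. Does that place it near the start of the bond changes or near their close? Judged by how far the bond changes have come, the transition state is early. How high is that saddle point? The calculation finds a barrier in electronic energy above the complex of the two partners at B3LYP-D3(BJ)/def2-SVP in the gas phase that comes to 8.0 kcal/mol. Right beside it stands a barrier in electronic energy above the complex of the two partners at ωB97M-V/def2-TZVP//B3LYP-D3(BJ)/def2-SVP in the gas phase that comes to 10.3 kcal/mol. The path runs in one stage.

C7-C9 and S4-C3 remain to be checked once more. What lengths and bond orders have they reached beyond the saddle point, and at what energy? At 73% of the stretch of the path in which the bonds change the electronic energy at B3LYP-D3(BJ)/def2-SVP in the gas phase is 8.7 kcal/mol below the complex of the two partners, with C7-C9 at 1.81 Å (bond order 0.75), S4-C3 at 2.41 Å (0.71). Still, at 73% of that stretch the path is not yet at its end: the energy there lies 31.7 kcal/mol above the minimum at the product end of the path. The step as a whole has a -40.4 kcal/mol reaction energy in electronic energy between the minima at the two ends of the path at B3LYP-D3(BJ)/def2-SVP in the gas phase. For steps of this kind the more reliable ωB97M-V/def2-TZVP puts the reaction energy about 10 kcal/mol lower than B3LYP-D3(BJ)/def2-SVP does, which would make it about -50 kcal/mol for this step.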